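Bonds to make and break, labels as in `Brc1ccc(C[C:7]#[CH:6])cc1.C[BH:1]C>>C[B:1](C)[C:7](Cc1ccc(Br)cc1)=[CH2:6]`: C7-B1 and C6-H1 are new on the right, and B1-H1 is gone.

The step drawn here, read from left to right, is a hydroboration of an alkyne by a free monomeric borane, boron and hydrogen adding to one side over four centres.

Left side, two molecules. `[CH:6]#[C:7]Cc1ccc(Br)cc1` is a terminal alkyne: C6 is the end carbon of the triple bond and carries one hydrogen, while C7 is the inner carbon and carries a methylene group. That methylene links to a benzene ring, and a bromine is bound to the ring carbon para to that link. The partner, `C[BH:1]C`, is dimethylborane: B1 has two methyl groups and H1 as its three neighbours, and it carries no formal charge. Right side, one molecule: `[CH2:6]=[C:7](Cc1ccc(Br)cc1)[B:1](C)C`, an alkenylborane. H1 passes from B1 to C6, which makes C6 a methylene end with two hydrogens, the original one and the former H1. Boron ends up on the inner carbon: C7 has B1, the methylene group leading to the ring, and no hydrogen. The link between C7 and C6 is drawn as a triple bond on the left and as a double bond on the right. B1 is now bound to three carbons, C7 and the two methyl carbons.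

The two levels differ in how the energy is computed, not in the structures: the geometries are those of B3LYP-D3(BJ)/def2-SVP; a reaction energy is the difference between the separate, relaxed molecules of the two sides; electronic energies in the gas phase are used throughout.

The reaction energy of this step is -46.6 kcal/mol at B3LYP/def2-SVP, -54.3 kcal/mol at B3LYP-D3(BJ)/def2-SVP; that is a shift of -7.7 kcal/mol.

Over 155 counted steps of this class, shifts run from -7.7 kcal/mol to -4.1 kcal/mol in eight cases of ten, with a median of -5.3 kcal/mol; this step is among those counted and lies at the lower end of that span.

For a further step of this class, its reaction energy at B3LYP/def2-SVP less 5.3 kcal/mol stands for the one at B3LYP-D3(BJ)/def2-SVP; 2.4 kcal/mol is the margin, as far as that span reaches from the median; it is the shift's spread that the margin measures: how near either level comes to the true value is another matter.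

For this step the rule yields -46.6 kcal/mol less 5.3 kcal/mol, that is -51.9 kcal/mol; at B3LYP-D3(BJ)/def2-SVP the calculation gives -54.3 kcal/mol, a gap of 2.4 kcal/mol, inside the margin; without the median shift the two values lie 7.7 kcal/mol apart.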